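Which bonds change in `C1CO[B:3]([CH2:5][CH:4]=[CH2:7])O1.[CH2:2]=[O:9]>>C1CO[B:3]([O:9][CH2:2][CH2:7][CH:4]=[CH2:5])O1`, and how high is the barrier of this step?

Two bonds have to be made, C7-C2 and B3-O9, and one has to be broken, C5-B3. The step drawn here, read from left to right, is an allylboration of an aldehyde. The boron compound is `[CH2:7]=[CH:4][CH2:5][B:3]1OCCO1`. Its B3 sits in a five-membered ring, bonded to two ring oxygens, and its third substituent is an allyl group: C5 is the methylene carbon joined to B3, C4 is the middle carbon, and C7 is the methylene end of the double bond C4-C7. The other molecule is formaldehyde, `[CH2:2]=[O:9]`, with C2 as its carbon, bearing two hydrogens, and O9 as its oxygen. Along with the three changes named above, C4-C7 drops to a single bond, C4-C5 rises to a double bond, and O9-C2 drops to a single bond. At the saddle point the reacting atoms B3, C5, C4, C7, C2 and O9 form a ring of six atoms, in a boat shape. In the product `[CH2:5]=[CH:4][CH2:7][CH2:2][O:9][B:3]1OCCO1`, B3 bears O9 in place of C5, and C5 is the methylene end of a terminal double bond.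

The two barriers told here count from the separated molecules; in this class two molecules meet at the saddle point; all at B3LYP-D3(BJ)/def2-SVP in the gas phase, the geometries and harmonic frequencies too. Zero-point energy is what a molecule's vibrations keep at absolute zero; a barrier takes in its change from starting point to saddle point. For this step the calculation gives 3.7 kcal/mol in electronic energy and 6.6 kcal/mol with zero-point energy: its correction is +2.9 kcal/mol. Over 56 counted steps of the class: a median correction of +1.9 kcal/mol, +1.4 kcal/mol to +2.4 kcal/mol for four in five; this step's correction lies over that range. With only the electronic barrier of a further step in hand: add 1.9 kcal/mol, keep 0.5 kcal/mol as margin; at least four of five counted steps lay inside. Applied here the rule yields 5.6 kcal/mol, the calculation 6.6 kcal/mol; that leaves 1.0 kcal/mol, which is outside the margin.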